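Drawing first, with the trifluoromethyl member as my example: `FC(F)(F)[C:4]([CH:1]=[CH2:8])=[CH2:2].Fc1ccc(C[CH:3]=[O:5])cc1>>Fc1ccc(C[C@H:3]2[CH2:2][C:4](C(F)(F)F)=[CH:1][CH2:8][O:5]2)cc1`. The diene is a chain of four carbons, C8, C1, C4 and C2, with double bonds drawn at C1-C8 and C2-C4. C8 and C2 are the two methylene ends. C1 bears one hydrogen. C4 bears the group that varies, here trifluoromethyl, and has no hydrogen. Note to self: the varied group sits on C4, directly beside C2, and C2 takes a new bond. The way from C4 to the other methylene end, C8, runs through C1.

The partner is `[O:5]=[CH:3]Cc1ccc(F)cc1`, an aldehyde. Its carbon C3 is double-bonded to O5 and carries one hydrogen and a methylene, and that methylene links it to a benzene ring with a fluorine opposite the link. This molecule is identical in all four members.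

Now what all four share. Nothing in the drawing breaks outright. Two new bonds appear: C2-C3 forms between the methylene beside the varied group and the aldehyde carbon, and C8-O5 forms between the other methylene and the aldehyde oxygen. The drawn double bonds shift as well: C3-O5 drops to a single bond, C2-C4 drops to a single bond, C1-C8 drops to a single bond, and C4-C1 rises to a double bond. At the transition state the reacting atoms form a ring of six atoms.

The drawn product, `Fc1ccc(C[C@H:3]2[CH2:2][C:4](C(F)(F)F)=[CH:1][CH2:8][O:5]2)cc1`, has a ring of six atoms too, one oxygen and five carbons. C4 keeps its group there and is double-bonded to C1, and C3 keeps the methylene with the fluorinated benzene ring. All four members are drawn with the same connections, C2 to C3 and C8 to O5.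

What differs is the group on C4 and nothing else. The chloro diene `[CH2:8]=[CH:1][C:4](=[CH2:2])Cl` has a chlorine atom bonded straight to C4. The methyl diene `C=CC(=C)C` has a carbon with three hydrogens there, built like the trifluoromethyl group with its carbon and three fluorines. The formyl diene `C=CC(=C)C=O` has a carbon with one hydrogen and a double bond to oxygen.

I can sort these in a few ways. By the atom bound to C4, trifluoromethyl, methyl and formyl go through carbon, and chloro goes through chlorine. By halogen in the group, trifluoromethyl and chloro form one pair, methyl and formyl the other. By a double bond inside the group, formyl stands alone. Its group comes through the drawn reaction untouched and stays on C4 in `O=CC1=CCO[C@H](Cc2ccc(F)cc2)C1`, and its oxygen takes no new bond.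

Open questions. How high is the barrier in each member? Does the sorting by the atom on C4 mean anything for it? Does the reaction energy change from member to member along with the barrier? What does the transition state look like in each? What happens to the charges on the reacting atoms?

Energies now. Convention for everything that comes: unless something else is named, an energy here is an electronic energy at ωB97M-V/def2-TZVP on geometries from B3LYP-D3(BJ)/def2-SVP in the gas phase and a barrier is counted from the separated molecules.

Start with one carbon-bound member beside the one chlorine-bound member: the barrier in electronic energy above the separated molecules at ωB97M-V/def2-TZVP//B3LYP-D3(BJ)/def2-SVP in the gas phase for the trifluoromethyl member, 23.8 kcal/mol, and that for the chloro member, 23.3 kcal/mol, are about the same. The remaining pair are the two carbon-bound members without halogen, and for them the barrier in electronic energy above the separated molecules at ωB97M-V/def2-TZVP//B3LYP-D3(BJ)/def2-SVP in the gas phase for the formyl member, 22.2 kcal/mol, is lower than that for the methyl member, 24.6 kcal/mol. The four members span a range of 2.4 kcal/mol between the lowest and the highest value of the barrier in electronic energy above the separated molecules at ωB97M-V/def2-TZVP//B3LYP-D3(BJ)/def2-SVP in the gas phase in the series. A second spread worth writing down is a range of 3.7 kcal/mol between the lowest and the highest value of the barrier in electronic energy above the separated molecules at B3LYP-D3(BJ)/def2-SVP in the gas phase in the series.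

Next quantity: the reaction energy, going from the separate molecules to the ring. Does it move from member to member? In rising order of the reaction energy in electronic energy between the separate, relaxed molecules of the two sides at ωB97M-V/def2-TZVP//B3LYP-D3(BJ)/def2-SVP in the gas phase: the formyl member, -32.7 kcal/mol, and the trifluoromethyl member, -32.0 kcal/mol, about the same; the chloro member, -29.8 kcal/mol, and the methyl member, -29.2 kcal/mol, about the same.

On to the transition state itself. How far have the two new bonds come, and how evenly? Before any of that, the definitions: the charges are IAO charges and the bond orders are of Wiberg's kind, in the IAO basis, at B3LYP-D3(BJ)/def2-SVP. The transition state is central in all four members. Taking the chlorine-bound member and the formyl member as a pair, on average the two forming bonds stand at 41% of their change in bond order at the transition state of the chloro member, and on average the two forming bonds stand at 41% of their change in bond order at the transition state of the formyl member.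

Then the evenness of the two new bonds, member against member. In rising order of the synchronicity at the transition state: the formyl member, 0.82, and the methyl member, 0.82, about the same; the chloro member, 0.88, and the trifluoromethyl member, 0.93, about the same. One member's own detail belongs in these notes too: at the transition state of the formyl member, C2-C3 is further along than C8-O5.

Charges at the transition state are the remaining quantity, one atom at a time, with the members as the contrast. C2 is the reacting atom bonded directly to C4, the natural place to start. The calculation has -0.29 e on C2 at the transition state of the trifluoromethyl member and -0.31 e on C2 at the transition state of the chloro member. Beside those stand -0.30 e on C2 at the transition state of the methyl member and -0.27 e on C2 at the transition state of the formyl member.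

O5 belongs to the aldehyde, the molecule that stays the same in every member. What does that atom carry as the group on the diene changes? The optimised structures give -0.42 e on O5 at the transition state of the trifluoromethyl member and -0.44 e on O5 at the transition state of the chloro member. The remaining two members have -0.46 e on O5 at the transition state of the methyl member and -0.44 e on O5 at the transition state of the formyl member.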